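Which groups sit on or next to the reacting atoms of `O=[c:1]1[o:4][n:3][c:9](-[c:6]2ccc(-c3ccccc3)o2)[o:7]1>>O=[C:1]=[O:4].c1ccc(-c2cc[c:6]([N:3]=[C:9]=[O:7])o2)cc1`? C1 is a carbonyl carbon: it carries an oxygen outside the ring by a double bond, and it is joined within the ring to O4 and O7. C9 carries the furan ring through C6. N3 carries no group of its own; its two neighbours are O4 and C9. C6 is a furan carbon bonded to the oxygen of that furan, and the other carbon beside that oxygen bears a phenyl group.

What is the starting molecule? `O=[c:1]1[o:4][n:3][c:9](-[c:6]2ccc(-c3ccccc3)o2)[o:7]1` holds three rings in a row. The ring that reacts has five atoms: going round it, they are C1, O4, N3, C9 and O7, and O7 is bonded to C1 again. The furan ring in the middle also has five atoms, four carbons and one oxygen. The phenyl ring at the far end has six carbons.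

What comes out? Two molecules stand on the right. One is carbon dioxide, `O=[C:1]=[O:4]`, which holds C1, O4 and the oxygen that C1 carried outside the ring. The other is `[O:7]=[C:9]=[N:3][c:6]1ccc(-c2ccccc2)o1`, in which C6 of the furan now carries N3, N3 is bonded to C9, and C9 is bonded to O7.

The step drawn here, read from left to right, is a loss of carbon dioxide from a dioxazolone to an isocyanate (the Lossen type).

Which bonds change? Three bonds break and one forms, all in the same step. N3-O4 breaks and C1-O7 breaks, so the five-membered ring opens at two places and the piece with C1 and O4 comes away. C6-C9 breaks and C6-N3 forms, so the furan ring passes from C9 to its neighbour N3. C9-O7 rises to a double bond, and O4-C1 rises to a double bond.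

What stays as it was? N3 and C9 remain bonded to each other from the left side to the right side. The phenyl group remains on its furan carbon, and the furan ring keeps all its atoms.

A bond's progress is the share made of its change in Wiberg bond order from end to end of the path; the energies, electronic, in the gas phase, at B3LYP-D3(BJ)/def2-SVP, count from the minimum at the reactant end of the path.

This step's barrier is 38.9 kcal/mol and its reaction energy -47.4 kcal/mol.

The saddle point in numbers: C6-N3 2.08 Å (bond order 0.22), C6-C9 1.49 Å (bond order 0.90), N3-O4 1.96 Å (bond order 0.34) and C1-O7 1.95 Å (bond order 0.30).

There the four forming and breaking bonds have come 43% of their way on the mean; in its class, 65 steps computed alike, the median is 45% and eight of ten lie between 44% and 46%: this step lies at the lower edge of that span, within a point of its end.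

These steps split at their median reaction energy, -46.0 kcal/mol: the more downhill half has its saddle points at a median of 45%, the other half at 46%: within a point of each other: in this class the two halves do not part; this step is of the more downhill half.

Its class beside two others computed alike, in the order of their median reaction energies; each gives that median and the median of how far the bonds have come at the saddle points: this step's class, 65 steps: -46.0 kcal/mol, 45%; a [2+2] cycloaddition of a ketene with an alkene to a cyclobutanone, 53 steps: -28.4 kcal/mol, 41%; a loss of carbon monoxide from a furan-2,3-dione to an alpha-oxoketene, 158 steps: +18.8 kcal/mol, 69%.

On a next step of this step's class allow for one point to either side of the class's median: eight of ten or more of its steps lie within that.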